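`C[C@@:5]12CC[C@@H:7]([N:1]=[N:9]1)[N:2]=[N:3]2>>C[C:5]1=[N:9][N:1]=[CH:7]CC1.[N:2]#[N:3]`

`C[C@:5]12[C@H](CC#N)C[C@H:7]([N:1]=[N:9]1)[N:2]=[N:3]2>>C[C:5]1=[N:9][N:1]=[CH:7]C[C@H]1CC#N.[N:2]#[N:3]`

One class holds both reactions shown: taken from left to right as drawn, either one is a retro-Diels-Alder loss of dinitrogen from the bridged adduct of an azine and an alkene or allene.

The hydrogen member and the cyanomethyl member share one core on the left-hand side. That core is a bridged bicycle: the bridgeheads C5 and C7 are linked by three bridges, namely N9 and N1 joined by a double bond, N3 and N2 joined by a double bond, and a two-carbon chain. The right-hand side of each reaction holds two molecules: dinitrogen and a six-membered ring. That ring runs through C5, N9, N1, C7 and the two chain carbons. Two bonds break: C5-N3 and N2-C7 are gone from the right-hand side. C5-N9 rises to a double bond, C7-N1 rises to a double bond, N1-N9 drops to a single bond, and N3-N2 rises to a triple bond.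

The one change between the members lies on the chain, at the carbon bonded to C5. Where the hydrogen member has a hydrogen on that carbon, the cyanomethyl member has the cyanomethyl group. On each side of the reaction this carbon stands next to C5, and a methylene carbon separates it from C7. The group therefore sits next to an atom whose bonds change, and on none of those atoms itself.

Reactants and products keep their gas-phase structures, and the solvent model is applied to these in a single-point calculation; one definition serves both members: right-hand side less left-hand side, taken between the separate, relaxed molecules of the two sides; lower means more negative or less positive, and a lower member is named only where the two differ by more than 1.0 kcal/mol; only the medium changes; the reaction energies stay electronic and at B3LYP-D3(BJ)/def2-SVP.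

In the gas phase the hydrogen member shows a reaction energy of -32.3 kcal/mol, the cyanomethyl member one of -33.5 kcal/mol; the cyanomethyl member's reaction energy is the lower of the two, by 1.2 kcal/mol.

For the reaction energy in a conductor-like polarizable continuum model of acetonitrile the calculation returns -32.8 kcal/mol for the hydrogen member and -33.9 kcal/mol for the cyanomethyl member; the difference comes to 1.1 kcal/mol, and the lower value belongs to the cyanomethyl member.

Run the cyanomethyl member's reaction forwards and the hydrogen member's backwards, on paper: the energy of that exchange is the cyanomethyl member's reaction energy less the hydrogen member's.

The step from the gas phase to the conductor-like model of acetonitrile changes the reaction energy of the hydrogen member by -0.5 kcal/mol and that of the cyanomethyl member by -0.4 kcal/mol; the difference between the two changes by 0.1 kcal/mol, from -1.2 kcal/mol to -1.1 kcal/mol.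

The count for this class covers 416 pairs built from 385 reactions: this change of medium shifts a reaction energy by 2.4 kcal/mol and the difference within a pair by 0.3 kcal/mol, median sizes; in eight pairs out of ten the difference changes by at most 0.7 kcal/mol; a lower member is named in the gas phase in 191 pairs; in the conductor-like model of acetonitrile that member stays lower in 157, gives way in none, and the call is too close in 34; the pairs counted for the class include this pair.

On a further pair from this class, no correction is applied: the difference in the gas phase is taken over in the conductor-like model of acetonitrile, and eight times out of ten that misses by 0.7 kcal/mol or less; the lower member stays the lower in 157 of 191 pairs that can be ranked; single reaction energies are shifted at least twice as much, 2.4 kcal/mol against 0.3 kcal/mol in the median; the 0.7 kcal/mol reflects how the differences scatter, not how accurate the continuum model is.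

Carried over unchanged, this pair's difference would be off by 0.1 kcal/mol, within the 0.7 kcal/mol allowed; and the cyanomethyl member keeps the lower reaction energy from the gas phase to the conductor-like model of acetonitrile.

How often such an estimate holds was counted on some computed cases of the class; for further cases it may hold less often.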